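`C[N+:8](=[CH2:2])[N-:7]C(=O)C(F)(F)F.C=CC[CH:3]=[CH2:1]`

The forecaster thought of the trifluoroacetyl group on N7 as soon as it saw `C[N+:8](=[CH2:2])[N-:7]C(=O)C(F)(F)F.C=CC[CH:3]=[CH2:1]>>C=CC[C@@H:3]1[N:7](C(=O)C(F)(F)F)[N:8](C)[CH2:2][CH2:1]1`, and it reasoned that this group should pull density out of that nitrogen. The step drawn here, read from left to right, is a 1,3-dipolar cycloaddition of an azomethine imine to an alkene. Partner A is `[CH2:2]=[N+:8](C)[N-:7]C(=O)C(F)(F)F`, which bears C2, N7 and N8, and partner B is `C=CC[CH:3]=[CH2:1]`, which bears C1 and C3. As drawn, N8 carries the methyl group and the formal positive charge, and it is double-bonded to the methylene carbon C2, while N7 carries the formal negative charge and the acyl group. Partner B has two double bonds separated by one methylene group, and only the one between C1 and C3 takes part. Two bonds form, C2-C1 and N7-C3, while C2-N8 drops to a single bond and C1-C3 drops to a single bond; the other double bond of partner B stays in the product as part of the allyl group on C3. The product ring has five members, two of them adjacent nitrogens.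

The forecaster reasoned that N7 would be a poor nucleophile and that the dipole would act mainly as an electrophile through C2. It expected C1 to be the more nucleophilic end of the alkene, since the allyl group on C3 should stabilise the positive charge developing there. The forecaster concluded that C2-C1 should be well advanced at the transition state, and that N7-C3 should lag clearly behind. It guessed a length for each of the two. The forecaster pictured an ordinary transition state, central in its position along the path. The forecaster argued that the unactivated alkene and the acyl group on the dipole should both add to the electronic barrier, and that the bimolecular entropy cost should come on top in free energy.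

The calculation locates the exo transition state, the allyl group being the reference, with a single imaginary frequency of 317i cm-1. As for its course, the path runs in one stage. The contact between the two carbon termini comes next. The optimised structure has C2-C1 measuring 2.12 Å at the transition state. The forecast of 2.15 Å for C2-C1 turned out 0.03 Å too long, which counts as a hit. The contact between nitrogen and carbon is the other measure of the geometry. Here the saddle point shows N7-C3 measuring 2.40 Å. The forecast of 2.50 Å for N7-C3 turned out 0.10 Å too long, which counts as a hit. The path ends with C2-C1 measuring 1.53 Å at the product end of the path and N7-C3 measuring 1.49 Å.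

Lengths give one measure; for a second, by bond order is meant the Wiberg bond order in the IAO basis, by charge the IAO charge, at B3LYP-D3(BJ)/def2-SVP. The two forming bonds show C2-C1 with a bond order of 0.41 at the transition state and N7-C3 with a bond order of 0.22. The drawn double bonds, for their part, show C2-N8 with a bond order of 1.38 and C1-C3 with a bond order of 1.54. Bond by bond, C2-C1 has covered 40% of the way to its product bond order, and N7-C3 has covered 22% of the way to its product bond order. On average the two forming bonds stand at 31% of their change in bond order, with a synchronicity of 0.72 at the transition state. The blind forecast that the transition state would be central does not hold: the transition state is early. As for the sequence, along the path N7-C3 lags behind C2-C1. In the motion across the saddle point, C2-C1 makes up 84% of the stretching of the two forming bonds in the imaginary mode, and N7-C3 makes up 16% of the stretching of the two forming bonds in the imaginary mode.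

How much charge passes between the partners? Partner B has given up 0.10 e of charge at the transition state, and partner A has taken up 0.10 e of charge at the transition state. Among the frontier orbitals, the gap from the HOMO of partner A to the LUMO of partner B at B3LYP-D3(BJ)/def2-SVP, 6.7 eV, is larger than the gap from the HOMO of partner B to the LUMO of partner A at B3LYP-D3(BJ)/def2-SVP, 4.7 eV.

Energy is the remaining question. For this, the setting, unless another is named: free energy (low modes after Grimme, 1 atm), ωB97M-V/def2-TZVP//B3LYP-D3(BJ)/def2-SVP, the gas phase, with a barrier measured from the separated molecules. Bringing the partners into their transition-state shapes has a price: the electronic distortion energy of partner B at B3LYP-D3(BJ)/def2-SVP in the gas phase, 6.7 kcal/mol, is smaller than that of partner A, 16.2 kcal/mol. Against that price stands an electronic interaction energy of -20.1 kcal/mol between the two distorted partners at the transition state at B3LYP-D3(BJ)/def2-SVP in the gas phase. The electronic profile has a 2.7 kcal/mol barrier above the separated molecules, in electronic energy at B3LYP-D3(BJ)/def2-SVP in the gas phase. The medium enters next. At B3LYP-D3(BJ)/def2-SVP, in electronic energy, a conductor-like polarizable continuum model of toluene in place of the gas phase raises the barrier, counted from the separated molecules, by 1.5 kcal/mol. Likewise, at B3LYP-D3(BJ)/def2-SVP, in electronic energy, the SMD (solvation model based on density) continuum model of acetonitrile in place of the gas phase raises the barrier, counted from the separated molecules, by 2.0 kcal/mol. The step as a whole comes out at a reaction energy of -30.0 kcal/mol between the separate, relaxed molecules of the two sides, in free energy (low modes after Grimme, 1 atm) at ωB97M-V/def2-TZVP//B3LYP-D3(BJ)/def2-SVP in the gas phase. Last comes the free-energy barrier. Level after level on the same structures (the saddle point and the minima on both sides, from B3LYP-D3(BJ)/def2-SVP), the barrier in free energy (low modes after Grimme, 1 atm) above the separated molecules in the gas phase reads 17.8 kcal/mol at B3LYP-D3(BJ)/def2-SVP, 26.0 kcal/mol at B3LYP/6-31G(d), 17.1 kcal/mol at B3LYP-D3(BJ)/6-31G(d), 21.0 kcal/mol at M06-2X/6-31G(d) and 25.1 kcal/mol at ωB97M-V/def2-TZVP. The blind forecast of 24.0 kcal/mol for the barrier in free energy (low modes after Grimme, 1 atm) above the separated molecules at ωB97M-V/def2-TZVP//B3LYP-D3(BJ)/def2-SVP in the gas phase turned out 1.1 kcal/mol too low, which counts as a hit.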